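Let us stand at the board with the step as drawn, `C[C:4]#[N+:3][C-:10](c1ccncc1)[CH:5]=[C:1](C)[CH3:2]>>C/[CH:4]=[N:3]/[C:10](c1ccncc1)=[CH:5]\[C:1](C)=[CH2:2]`. C4 carries a methyl group and is joined to N3 by a triple bond. On the other side of N3 stands C10, with the formal minus charge against the formal plus on N3, and C10 bears a pyridine ring and the vinyl carbon C5. C5 is double-bonded to C1, and C1 bears two methyl groups, one of which is C2, the carbon that holds H2.

The step drawn here, read from left to right, is a [1,6] shift of hydrogen from a methyl group, cis to the dipole on the far carbon of the vinyl group, to the nitrile carbon of a C-vinyl nitrile ylide, giving a 2-azatriene.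

H2-C2 breaks and H2-C4 forms. Along the chain, C2-C1 rises to a double bond, C1-C5 drops to a single bond, C5-C10 rises to a double bond, and N3-C4 drops from a triple to a double bond.

How high is the saddle point of this shift? And how does that height read when we change the kind of energy, the level or the medium?

Unless the sentence names something else, read every energy as electronic energy at ωB97M-V/def2-TZVP on geometries from B3LYP-D3(BJ)/def2-SVP in the gas phase and every barrier as measured from the reactant at its lowest located minimum. For this hydrogen shift, the calculation places a barrier of 14.6 kcal/mol in electronic energy above the reactant at its lowest located minimum at ωB97M-V/def2-TZVP//B3LYP-D3(BJ)/def2-SVP in the gas phase.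

Now we walk through the kinds of energy. First comes a barrier of 12.2 kcal/mol in electronic energy with zero-point energy above the reactant at its lowest located minimum at ωB97M-V/def2-TZVP//B3LYP-D3(BJ)/def2-SVP in the gas phase. Next we write down a barrier of 11.4 kcal/mol in enthalpy above the reactant at its lowest located minimum at ωB97M-V/def2-TZVP//B3LYP-D3(BJ)/def2-SVP in the gas phase. The free energy enters with a barrier of 13.6 kcal/mol in free energy (harmonic, 1 atm) above the reactant at its lowest located minimum at ωB97M-V/def2-TZVP//B3LYP-D3(BJ)/def2-SVP in the gas phase. Treating the low modes differently, we arrive at a barrier of 13.1 kcal/mol in free energy (low modes after Grimme, 1 atm) above the reactant at its lowest located minimum at ωB97M-V/def2-TZVP//B3LYP-D3(BJ)/def2-SVP in the gas phase.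

The standard state names the reference to which a free energy is referred, and for a dissolved species that reference is a fixed concentration. On that footing, the harmonic treatment has a barrier of 13.6 kcal/mol in free energy (harmonic, 1 M) above the reactant at its lowest located minimum at ωB97M-V/def2-TZVP//B3LYP-D3(BJ)/def2-SVP in the gas phase. The low-mode treatment has a barrier of 13.1 kcal/mol in free energy (low modes after Grimme, 1 M) above the reactant at its lowest located minimum at ωB97M-V/def2-TZVP//B3LYP-D3(BJ)/def2-SVP in the gas phase.

Now we keep the structures and change the method. Level after level on the same structures (the saddle point and the minima on both sides, from B3LYP-D3(BJ)/def2-SVP), the barrier in electronic energy above the reactant at its lowest located minimum in the gas phase reads 11.2 kcal/mol at B3LYP-D3(BJ)/def2-SVP, 12.6 kcal/mol at B3LYP-D3(BJ)/def2-TZVP, 9.6 kcal/mol at PBE0-D3(BJ)/def2-SVP and 14.6 kcal/mol at ωB97M-V/def2-TZVP. Taking the basis set on its own, with B3LYP-D3(BJ)/def2-SVP as the reference, B3LYP-D3(BJ)/def2-TZVP//B3LYP-D3(BJ)/def2-SVP gives a barrier, counted from the reactant at its lowest located minimum, that is 1.4 kcal/mol higher, in electronic energy in the gas phase. Turning to the functional, with B3LYP-D3(BJ)/def2-SVP as the reference, PBE0-D3(BJ)/def2-SVP//B3LYP-D3(BJ)/def2-SVP gives a barrier, counted from the reactant at its lowest located minimum, that is 1.6 kcal/mol lower, in electronic energy in the gas phase.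

Last comes the medium, with four continuum settings on the board. For the first of them, at B3LYP-D3(BJ)/def2-SVP, in electronic energy, a conductor-like polarizable continuum model of acetonitrile in place of the gas phase moves the barrier, counted from the reactant at its lowest located minimum, by 0.8 kcal/mol: the two values count as about the same. For the second, at B3LYP-D3(BJ)/def2-SVP, in electronic energy, the SMD (solvation model based on density) continuum model of acetonitrile in place of the gas phase raises the barrier, counted from the reactant at its lowest located minimum, by 1.2 kcal/mol. For the third, at B3LYP-D3(BJ)/def2-SVP, in electronic energy, a conductor-like polarizable continuum model of toluene in place of the gas phase moves the barrier, counted from the reactant at its lowest located minimum, by 0.4 kcal/mol: the two values count as about the same. For the fourth, at B3LYP-D3(BJ)/def2-SVP, in electronic energy, the SMD (solvation model based on density) continuum model of toluene in place of the gas phase moves the barrier, counted from the reactant at its lowest located minimum, by 0.8 kcal/mol: the two values count as about the same.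

Where does the step lead? The path shows a -15.3 kcal/mol reaction energy in electronic energy between the minima at the two ends of the path at B3LYP-D3(BJ)/def2-SVP in the gas phase. The step has a -21.4 kcal/mol reaction energy in electronic energy between the minima at the two ends of the path at ωB97M-V/def2-TZVP//B3LYP-D3(BJ)/def2-SVP in the gas phase.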